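`CC(=O)/[CH:8]=[N+:3](/C)[O-:4].O=[N+]([O-])[CH:1]=[CH2:2]`

On the nitrone, C8 carries an acetyl group and one hydrogen, N3 carries a methyl group and a formal positive charge, and O4 carries a formal negative charge. On the alkene, C1 carries a nitro group and one hydrogen, while C2 is a methylene end with no substituent. The reaction as drawn is `CC(=O)/[CH:8]=[N+:3](/C)[O-:4].O=[N+]([O-])[CH:1]=[CH2:2]>>CC(=O)[C@@H:8]1[N:3](C)[O:4][CH2:2][C@@H:1]1[N+](=O)[O-]`. As drawn, from left to right, this step is a 1,3-dipolar cycloaddition of a nitrone to an alkene.

The three atoms C8, N3 and O4 make up the reacting unit of the nitrone, and the two atoms C1 and C2 make up that of the alkene. The carbonyl carbon of the acetyl group stands directly on C8, and the nitrogen of the nitro group stands directly on C1; the bonds to these two groups stay intact as drawn. Two bonds form: C8-C1 joins the acetyl-bearing carbon to the nitro-bearing carbon, and O4-C2 joins the oxygen to the methylene end. C8-N3 drops to a single bond, and C1-C2 drops to a single bond. At the saddle point of this step, which is exo and has the acetyl carbonyl group s-trans to the reacting C8-N3 double bond, the reacting atoms form a ring of five atoms. New in the product is a saturated ring of five atoms that holds nitrogen and oxygen as neighbours. C8 and C1 are now stereocentres bearing the acetyl and nitro groups, and N3 is a neutral nitrogen bearing the methyl group.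

Counted from the separated molecules: electronic energies, gas phase, geometries from B3LYP-D3(BJ)/def2-SVP throughout. This step's barrier reads 10.3 kcal/mol at M06-2X/def2-TZVP and 10.1 kcal/mol at ωB97M-V/def2-TZVP, a move by -0.2 kcal/mol. The 299 steps of its class computed alike show -0.7 kcal/mol in the median for that change, eight of ten between -1.3 kcal/mol and -0.2 kcal/mol: this step lies at the upper edge of that span. The barrier at M06-2X/def2-TZVP with the class's median added came within 0.6 kcal/mol of the barrier at ωB97M-V/def2-TZVP in eight of ten or more of these steps: allow for as much on a next step of the class. This step's own sum, 9.6 kcal/mol, misses its barrier at ωB97M-V/def2-TZVP by 0.5 kcal/mol: within the allowance.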